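In `C[C:9](=O)[O:1][C:6](=O)[OH:3]>>C[C:9](=O)[OH:3].O=[C:6]=[O:1]`, the bond C9-O3 has to form, the bonds C9-O1 and C6-O3 have to break, and C6-O1 rises to a double bond. What is called its class here: steps of two public data sets, computed anew, whose bonds form, break and change in order between the same elements and in the same pattern as this one's. The reactant is a mixed anhydride of acetic acid and carbonic acid, a single open-chain molecule. Its bridging oxygen, O1, links two carbonyl carbons. C9 is the acetyl carbon: beyond O1 it bears a methyl group and a doubly bonded oxygen. C6 is the carbonic carbon: beyond O1 it bears a doubly bonded oxygen and the hydroxyl oxygen O3. O3 carries the one hydrogen on oxygen in the molecule, and that hydrogen stays on O3 on both sides of the arrow. The methyl group and the doubly bonded oxygens on C9 and C6 take no part in the bond changes: each is drawn with the same bonds in reactant and products. The atoms that change their bonding are C9, O1, C6 and O3. O3 is bonded to C6 in the reactant and to C9 in the product, and O1 ends with C6 as its one partner. At the saddle point these reacting atoms form a ring of four atoms. One molecule gives two: acetic acid, in which C9 bears O3 as its new hydroxyl oxygen, and carbon dioxide, in which C6 bears O1 and the other oxygen, each by a double bond. Both barriers are electronic energies in the gas phase, counted from the minimum at the reactant end of the path, on geometries from B3LYP-D3(BJ)/def2-SVP. This step's barrier is 40.7 kcal/mol at M06-2X/def2-TZVP and 37.7 kcal/mol at ωB97M-V/def2-TZVP: it moves by -3.0 kcal/mol. Eight of ten of the 112 steps of its class computed alike show a move between -5.0 kcal/mol and -2.8 kcal/mol, with a median of -3.6 kcal/mol: this step lies inside that span. For a next step of this class computed alike: add the class's median to the barrier at M06-2X/def2-TZVP and allow for 1.4 kcal/mol: in eight of ten or more of these steps the sum lay that near the barrier at ωB97M-V/def2-TZVP. This step's own sum, 37.1 kcal/mol, misses its barrier at ωB97M-V/def2-TZVP by 0.6 kcal/mol: within the allowance; with nothing added the two barriers lie 3.0 kcal/mol apart; this step is itself among the 112 steps counted.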